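In `COC(OC)/[C:3](C)=[S+:9]/[O-:8].FC(F)(F)[C:4]#[C:6]C(F)(F)F>>COC(OC)[C@:3]1(C)[S:9][O:8][C:6](C(F)(F)F)=[C:4]1C(F)(F)F` the bonds to be made are C3-C4 and O8-C6. As drawn, from left to right, this step is a 1,3-dipolar cycloaddition of a sulfine (a thiocarbonyl oxide) to an alkyne. This sulfine has two forms, and this step starts from the one with the larger group on carbon across from the oxygen; its barrier and reaction energy count from that form alone. The sulfine has a formal positive charge on S9 and a formal negative charge on O8, with S9 doubly bonded to C3 and singly bonded to O8. C3 bears a methyl group and a dimethoxymethyl group, whose own carbon holds two methoxy groups and one hydrogen. In the alkyne, C4 and C6 are joined by a triple bond, and each of these two carbons carries one trifluoromethyl group. The three atoms C3, S9 and O8 form the sulfine's reacting unit, and each new bond joins one end of that unit to one alkyne carbon: the carbon end C3 to C4, and the oxygen end O8 to C6. C3-S9 drops to a single bond, and C4-C6 drops to a double bond. S9 gives up its formal positive charge and O8 its formal negative charge. The product is a five-membered ring that runs from C3 through S9, O8, C6 and C4 back to C3. C3 is a stereocentre in this ring, drawn with one configuration, and its four substituents are the methyl group, the dimethoxymethyl group, S9 and C4. Barriers are told in electronic energy, at B3LYP-D3(BJ)/def2-SVP; every barrier is taken from the separated molecules; no structure was relaxed in a solvent model: each such model acts on the gas-phase geometries as they are. For this step the calculation gives a barrier of 4.4 kcal/mol in the gas phase and of 6.8 kcal/mol in a conductor-like polarizable continuum model of acetonitrile, a shift of +2.4 kcal/mol with the change of medium. Looking at all 695 counted steps of this class, the median shift of the barrier is +3.1 kcal/mol; eight of ten lie between +1.5 kcal/mol and +4.2 kcal/mol; this step, itself counted, lies within that span. For a further step that belongs to this class, add 3.1 kcal/mol to the value in the gas phase, and the result estimates that step's barrier in the conductor-like model of acetonitrile; the margin on that is 1.6 kcal/mol, the span's greatest distance from the median; the margin speaks of the shift alone and leaves open whether the continuum model is right; the margin of this class is larger than half of its median shift (1.6 kcal/mol against 3.1 kcal/mol): in eight of ten counted steps the barrier shifts the same way, by +1.5 kcal/mol at one end and +4.2 kcal/mol at the other. Worked through for this step, 4.4 kcal/mol plus 3.1 kcal/mol equals 7.5 kcal/mol; computed in the conductor-like model of acetonitrile, the barrier is 6.8 kcal/mol, so that 0.7 kcal/mol lies between the two, inside the margin; with nothing added the gap would be 2.4 kcal/mol. The def2-SVP basis is too small for the bonds of oxidised sulfur. This step's gas-phase barrier is better taken from ωB97M-V/def2-TZVP, which on the same geometries gives 15.2 kcal/mol.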